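What is the barrier of this step, and what do I allow for on the next step of its kind?

In `C=[CH:7][CH2:9][C:1](=O)[O:2]N>>O=[C:1]=[CH2:9].C=[CH:7][O:2]N`, the bonds to be made and broken are these: C7-O2 forms, while C9-C7 and C1-O2 break.

Sorted by what happens to the bonds, this step stands with steps that start from one molecule, from two public data sets, recomputed alike, in which likewise a carbon-oxygen bond forms, a carbon-carbon bond breaks, a carbon-oxygen bond breaks and a carbon-carbon single bond becomes a double bond. Membership goes by the changing bonds and by which of them share an atom, not by what else the molecule bears; the largest member has 10 non-hydrogen atoms.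

The reactant `C=[CH:7][CH2:9][C:1](=O)[O:2]N` is one open chain. Its carbonyl carbon C1 bears a doubly bonded oxygen, the methylene carbon C9 and the ester oxygen O2. O2 links C1 to an amino group. C9 stands between C1 and C7. C7 is a vinyl carbon: it bears one hydrogen and is doubly bonded to a terminal methylene group. C7 and O2 are linked in the reactant only through C9 and C1. At the saddle point the reacting atoms C7, C9, C1 and O2 form a ring of four atoms.

One molecule gives two. C9-C1 rises to a double bond in the ketene `O=[C:1]=[CH2:9]`, where C1 is bonded to its oxygen and C9 alone, and C9 to C1 and two hydrogens. C7-O2 is the new bond of `C=[CH:7][O:2]N`, where O2 stands between the vinyl carbon C7 and the amino group.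

Electronic energies in the gas phase, barriers from the minimum at the reactant end of the path; both levels on geometries from B3LYP-D3(BJ)/def2-SVP. At B3LYP-D3(BJ)/def2-SVP this step's barrier is 93.9 kcal/mol, at ωB97M-V/def2-TZVP 97.5 kcal/mol: a move by +3.6 kcal/mol. Over 343 steps of the class, computed alike, that change has a median of +3.6 kcal/mol; its middle eight tenths run from +0.9 kcal/mol to +6.6 kcal/mol: this step lies inside that span. A next step of this class computed alike: its barrier at B3LYP-D3(BJ)/def2-SVP plus the class's median, give or take 3.0 kcal/mol, is what to expect at ωB97M-V/def2-TZVP: it held in eight of ten or more of these steps. If nothing is added, this step's barrier at B3LYP-D3(BJ)/def2-SVP is 3.6 kcal/mol off the one at ωB97M-V/def2-TZVP; the class's median added gives a sum of 97.5 kcal/mol, 0.0 kcal/mol away: within the allowance. This step is itself among the 343 steps counted.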